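Look at the two reactants as drawn before you think about any energy. The hydrogen member is `C=[C:6]([CH:9]=O)/[C:4](C)=[N:1]/O` and the methyl member is `C=[C:6]([C:9](C)=O)/[C:4](C)=[N:1]/O`. In both, C6 carries a terminal methylene group, the carbonyl carbon C9 and the oxime carbon C4. C4 carries a methyl group and is doubly bonded to N1, and N1 carries a hydroxyl group. What has to happen? The acyl group moves from carbon to nitrogen: C6-C9 breaks, C9-N1 forms, and the product of the hydrogen member is the allene `C=[C:6]=[C:4](C)[N:1](O)[CH:9]=O`. The reacting atoms C6, C4, N1 and C9 make up a ring of four atoms at the transition state.

Where does the one change sit? It sits on C9 itself, the atom that gives up one bond and takes up another: a hydrogen in one member, a methyl group in the other.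

What would you expect from that? The forecaster pictured the shift as an attack of the oxime nitrogen on the carbonyl carbon. It reasoned that a methyl group would feed electron density into the carbonyl and should make that carbon a poorer target. The forecaster argued that the extra group on the migrating atom would also get in the way inside the tight ring. With both effects pointing one way, the forecaster expected the formyl shift to be the easier one.

Now we need energies, and a convention for them: what follows is electronic energy at ωB97M-V/def2-TZVP on geometries from B3LYP-D3(BJ)/def2-SVP in the gas phase wherever nothing else is named, with each barrier counted from the minimum at the reactant end of the path. On the two barriers: the blind forecast that the hydrogen member would have the lower barrier does not hold: the barrier in electronic energy above the minimum at the reactant end of the path at ωB97M-V/def2-TZVP//B3LYP-D3(BJ)/def2-SVP in the gas phase for the hydrogen member, 57.5 kcal/mol, and that for the methyl member, 57.7 kcal/mol, are about the same. Going from one member to the other, the barrier in electronic energy above the minimum at the reactant end of the path at ωB97M-V/def2-TZVP//B3LYP-D3(BJ)/def2-SVP in the gas phase of the methyl member and that of the hydrogen member lie 0.2 kcal/mol apart, which counts as about the same.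

Turn to the transition states, and judge for yourself what you see. The changed group stands on C9. The bond to ask about next is C9-N1, and the calculation gives this result: C9-N1 at the transition state of the hydrogen member, 1.50 Å, and that bond at the transition state of the methyl member, 1.52 Å, are about the same. And the bond that C9 leaves? There C6-C9 at the transition state of the hydrogen member, 1.95 Å, and C9-C6 at the transition state of the methyl member, 1.97 Å, are about the same. Before we speak of progress and charges, note that charges are IAO charges and bond orders are Wiberg bond orders in the IAO basis, at B3LYP-D3(BJ)/def2-SVP. Within the hydrogen member the calculation finds that at the transition state of the hydrogen member, C6-C9 is less advanced than C9-N1. On the position along the path, the transition state is late in both members.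

What charge sits on the reacting atoms? For the migrating carbon, the charge on C9 at the transition state of the hydrogen member, 0.24 e, is more negative than that at the transition state of the methyl member, 0.38 e. For the carbon it departs from, the charge on C6 at the transition state of the hydrogen member, -0.12 e, and that at the transition state of the methyl member, -0.13 e, are about the same. For the nitrogen that receives it, the charge on N1 at the transition state of the hydrogen member, 0.08 e, and that at the transition state of the methyl member, 0.07 e, are about the same.

Where does the step end? According to the calculation, the reaction energy in electronic energy between the minima at the two ends of the path at ωB97M-V/def2-TZVP//B3LYP-D3(BJ)/def2-SVP in the gas phase for the hydrogen member, 16.4 kcal/mol, and that for the methyl member, 15.7 kcal/mol, are about the same.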